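Bonds to be made and broken in `c1ccc(-[c:6]2[n:8][n:9][n:5](-c3cccnc3)[n:1]2)cc1>>c1ccc([C:6]#[N+:1][N-:5]c2cccnc2)cc1.[N:8]#[N:9]`: nothing new forms, and two bonds break, C6-N8 and N5-N9. Everything else in the step is bookkeeping on what those two breaks leave.

The reactant is a tetrazole, a five-membered ring of one carbon and four nitrogens. It has a phenyl group on the carbon and, on one of the nitrogens, a pyridine ring bonded at the position next but one to the pyridine nitrogen. Now the labels: C6 is the ring carbon and bears the phenyl group, and N5 bears the pyridine ring. Going round from C6 the ring runs N8, N9, N5, N1 and back to C6. Write it in its one neutral Kekulé form, with three single bonds at N5: the two double bonds are then C6-N1 and N8-N9, and the two bonds that break are both single.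

Now take out those two bonds. N8 and N9 are left bonded to each other and to nothing else, so they leave as a free molecule of dinitrogen, and N8-N9 goes from double to triple as drawn. C6-N1 goes from double to triple as drawn on the other fragment. What remains there is an open chain: C6 with its phenyl group, then N1, then N5 with its pyridine ring. That chain is a nitrile imine, drawn with a positive charge on N1 and a negative charge on N5, whereas the tetrazole carries no formal charges. The whole change is one step on the path, with the tetrazole at one end and the nitrile imine plus dinitrogen at the other. How high is the saddle point between them?

No structure was relaxed in a solvent: each number there rests on single points at the gas-phase geometries and is set against the gas phase; energies are electronic, at B3LYP-D3(BJ)/def2-SVP, the barrier counted from the minimum at the reactant end of the path; 0.5 kcal/mol or less counts as about the same. The calculation gives this loss of dinitrogen a barrier of 37.1 kcal/mol in the gas phase. The conductor-like model raises the barrier by 1.3 kcal/mol in acetonitrile and raises it by 0.8 kcal/mol in toluene. SMD raises the barrier by 2.4 kcal/mol in acetonitrile and raises it by 1.7 kcal/mol in toluene. The two continuum models part most for acetonitrile: SMD gives a barrier 1.1 kcal/mol higher than the conductor-like model. The charges are IAO charges. The labelled atoms are C6, N1, N5, N8 and N9, the atoms of the tetrazole ring as drawn, and at them C6-N8 and N5-N9 break and C6-N1 and N8-N9 go from double to triple as drawn. Signs aside, the labelled atoms bear 0.51 e less charge at the transition state than at the reactant end of the path. In every 100 steps computed alike whose labelled atoms bear over 0.10 e less charge, signs aside, at the transition state, acetonitrile in the conductor-like model lowers the barrier in 31, raises it in 33 and leaves it about the same in 36: this step belongs to the 33 with the higher barrier; in SMD acetonitrile raises this step's barrier.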